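Notes to self on this cycloaddition, starting from the drawing. The first partner is `CC(=O)[N-:9][N+:2](C)=[CH2:8]`. It has a formal plus on the central N2 and a formal minus on N9. An acetyl group sits on N9, a methyl group sits on N2, and C8 at the other end is a bare methylene. The second partner is `COC(OC)[C:1]#[CH:6]`, a terminal alkyne: C6 carries a hydrogen and C1 carries the carbon of the dimethyl acetal.

Two bonds form on each path, and the fork lies in which atoms pair up. One way is `CC(=O)[N-:9][N+:2](C)=[CH2:8].COC(OC)[C:1]#[CH:6]>>COC(OC)[C:1]1=[CH:6][CH2:8][N:2](C)[N:9]1C(C)=O`, where C8-C6 forms and N9-C1 forms. This is the substituted carbon at nitrogen path, and it puts the acetal carbon on the ring atom beside the acylated nitrogen. The other way is `CC(=O)[N-:9][N+:2](C)=[CH2:8].COC(OC)[C:1]#[CH:6]>>COC(OC)[C:1]1=[CH:6][N:9](C(C)=O)[N:2](C)[CH2:8]1`, where C8-C1 forms and N9-C6 forms. This is the substituted carbon at carbon path, and it puts the acetal carbon on the ring atom beside the methylene. Either way the product is a five-membered ring with two adjacent nitrogens and one carbon-carbon double bond. On both paths C8-N2 drops to a single bond and C1-C6 drops to a double bond.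

From these structures the forecaster reasoned that N9 would carry the larger share of the filled frontier orbital. It thought that the frontier orbitals of the alkyne would be polarized toward C6. The forecaster expected that the dominant orbital pairing would match N9 with C6 and would lean C8 toward C1. The forecaster argued that the other path would bring the acetyl and acetal groups onto adjacent ring atoms, while the methylene would tolerate the acetal beside it. The forecaster expected that the substituted carbon at carbon path would have the lower barrier. The forecaster reasoned that the acetal would be a weak electronic perturbation and that the acetyl would moderate the polarization of the dipole. It judged the width of the gap from those two points.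

One convention for these notes: energies are given in electronic energy at ωB97M-V/def2-TZVP//B3LYP-D3(BJ)/def2-SVP in the gas phase and a barrier is counted from the separated molecules, unless something else is named. On the ordering of the two barriers, the blind forecast that the substituted carbon at carbon path would have the lower barrier holds: the barrier in electronic energy above the separated molecules at ωB97M-V/def2-TZVP//B3LYP-D3(BJ)/def2-SVP in the gas phase on the substituted carbon at nitrogen path, 11.3 kcal/mol, is higher than that on the substituted carbon at carbon path, 9.8 kcal/mol. The blind forecast of 2.5 kcal/mol for the gap by which the substituted carbon at carbon path would lie below the other, both barriers taken in electronic energy above the separated molecules at ωB97M-V/def2-TZVP//B3LYP-D3(BJ)/def2-SVP in the gas phase, came out 1.0 kcal/mol too large, which counts as a hit.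

What do the two transition states look like? A note on the terms: the bond orders are of Wiberg's kind, in the IAO basis and the charges are IAO charges, at B3LYP-D3(BJ)/def2-SVP. The transition state is early in both paths. Take the substituted carbon at nitrogen path: C8-C6 has made 31% of its change in bond order at the transition state of the substituted carbon at nitrogen path, and N9-C1 has made 20% of its change in bond order. The alkyne carbons on that path show C6 with a charge of -0.25 e and C1 with a charge of -0.02 e.

Now the substituted carbon at carbon path, with the same questions. Here C8-C1 has made 25% of its change in bond order at the transition state of the substituted carbon at carbon path, and N9-C6 has made 22% of its change in bond order. At the transition state of the substituted carbon at carbon path, C8-C1 and N9-C6 are about equally far along. The alkyne carbons on this path show C1 with a charge of -0.11 e at the transition state of the substituted carbon at carbon path and C6 with a charge of -0.16 e.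

And the two ends of the dipole? For those atoms, the two paths are about the same in the charge on C8 and the charge on N9, all at the transition state.

Setting the two transition states side by side, the barrier in electronic energy above the separated molecules at ωB97M-V/def2-TZVP//B3LYP-D3(BJ)/def2-SVP in the gas phase of the substituted carbon at nitrogen path lies 1.5 kcal/mol above that of the substituted carbon at carbon path. The substituted carbon at carbon path is favoured over the substituted carbon at nitrogen path, of the paths computed.

The two ring products can be set side by side as well: the reaction energy in electronic energy between the separate, relaxed molecules of the two sides at ωB97M-V/def2-TZVP//B3LYP-D3(BJ)/def2-SVP in the gas phase on the substituted carbon at carbon path, -66.8 kcal/mol, is lower than that on the substituted carbon at nitrogen path, -65.5 kcal/mol. One more pair of barriers belongs in these notes: the barrier in electronic energy above the separated molecules at B3LYP-D3(BJ)/def2-SVP in the gas phase on the substituted carbon at carbon path, 4.5 kcal/mol, and that on the substituted carbon at nitrogen path, 5.5 kcal/mol, are about the same.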